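In `O=c1[cH:5][cH:3][c:9](C(F)(F)F)[cH:4]o1` the ring oxygen sits on C4, the carbonyl carbon sits on C5, and the trifluoromethyl group sits on C9, the neighbour of C4. C3 and C5 each carry a hydrogen. In `[CH:8]#[C:7]c1ccco1` the furan ring sits on C7 of the triple bond, and C8 is the end that carries a hydrogen. The step drawn here, read from left to right, is a Diels-Alder reaction of a 2-pyrone with an alkyne. The new bonds are C4-C7 and C5-C8. C8-C7 drops to a double bond, C3-C9 rises to a double bond, and C9-C4 and C5-C3 drop to single bonds. The ring oxygen and the carbonyl carbon stay in the product as a bridge between C4 and C5.

The forecaster reasoned that the trifluoromethyl group and the carbonyl would pull electron density out of the diene. It reasoned that the furan ring would feed density into the alkyne. Such a polarity match should ease the climb somewhat. The stiff alkyne, the pyrone's lost delocalization and the bent forming bonds should all work against it. The forecaster reasoned that turning a triple bond and two ring double bonds into sigma bonds should release a great deal of energy. It expected the lost delocalization and the cost of the bicyclic bridge to pay back part of that. The step should still run decidedly downhill.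

What follows is electronic energy at ωB97M-V/def2-TZVP on geometries from B3LYP-D3(BJ)/def2-SVP in the gas phase wherever nothing else is named, with each barrier counted from the separated molecules. The calculation gives a barrier of 20.9 kcal/mol in electronic energy above the separated molecules at ωB97M-V/def2-TZVP//B3LYP-D3(BJ)/def2-SVP in the gas phase. The blind forecast of 27.0 kcal/mol for the barrier in electronic energy above the separated molecules at ωB97M-V/def2-TZVP//B3LYP-D3(BJ)/def2-SVP in the gas phase lies 6.1 kcal/mol over the calculated value. For the step as a whole, the balance between the two sides comes to a -42.4 kcal/mol reaction energy in electronic energy between the separate, relaxed molecules of the two sides at ωB97M-V/def2-TZVP//B3LYP-D3(BJ)/def2-SVP in the gas phase. The blind forecast of -33.0 kcal/mol for the reaction energy in electronic energy between the separate, relaxed molecules of the two sides at ωB97M-V/def2-TZVP//B3LYP-D3(BJ)/def2-SVP in the gas phase lies 9.4 kcal/mol over the calculated value.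

From where is the climb counted? A second starting point exists, and from it the same saddle point carries a barrier of 27.8 kcal/mol in electronic energy above the complex of the two partners at ωB97M-V/def2-TZVP//B3LYP-D3(BJ)/def2-SVP in the gas phase.

Next comes the level of theory. Keeping the structures of the saddle point and of the minima on both sides as B3LYP-D3(BJ)/def2-SVP gave them, the barrier in electronic energy above the separated molecules in the gas phase is 15.9 kcal/mol at B3LYP-D3(BJ)/def2-SVP, 17.8 kcal/mol at M06-2X/6-31G(d), 13.5 kcal/mol at PBE0-D3(BJ)/def2-SVP, 17.1 kcal/mol at PBE0-D3(BJ)/def2-TZVP and 20.9 kcal/mol at ωB97M-V/def2-TZVP. The same values can also be read as shifts. Set against B3LYP-D3(BJ)/def2-SVP, M06-2X/6-31G(d)//B3LYP-D3(BJ)/def2-SVP raises the barrier, counted from the separated molecules, by 1.9 kcal/mol, both in electronic energy in the gas phase. In the same comparison, set against B3LYP-D3(BJ)/def2-SVP, PBE0-D3(BJ)/def2-SVP//B3LYP-D3(BJ)/def2-SVP lowers the barrier, counted from the separated molecules, by 2.4 kcal/mol, both in electronic energy in the gas phase, and set against B3LYP-D3(BJ)/def2-SVP, PBE0-D3(BJ)/def2-TZVP//B3LYP-D3(BJ)/def2-SVP raises the barrier, counted from the separated molecules, by 1.2 kcal/mol, both in electronic energy in the gas phase.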